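Question: how does `[H]/N=C/C(C)(C)C(C)(N)O` fall apart into `CC(C)=CN` and `CC(N)=O`, where on the path does the transition state lie, and how high is the barrier?

Start with the groups on the reacting atoms, as labelled in `[H]/[N:6]=[CH:1]/[C:4](C)(C)[C:3](C)(N)[OH:8]>>C[C:4](C)=[CH:1][NH2:6].C[C:3](N)=[O:8]`. C3 carries a methyl group, an amino group and the hydroxyl group made of O8 and H8. Its neighbour C4 carries two methyl groups and is joined to C1, the carbon of the imine whose nitrogen is N6. Counting round from H8 through O8, C3, C4 and C1 to N6 gives six atoms, and these form the ring of the transition state. Within this ring N6-H8 forms, while O8-H8 breaks and C3-C4 breaks. C3-O8 rises to a double bond, C4-C1 rises to a double bond, and N6-C1 drops to a single bond. One fragment keeps C3 and O8, the other keeps C4, C1 and N6.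

What would one expect from the structures alone? The forecaster reasoned that the amino group on C3 should support the growing carbonyl character as C3-C4 lengthens. It reasoned that the two methyl groups on C4 should support the new double bond to C1. The forecaster concluded that the driving force should be large, so that the barrier should lie below that of an unactivated fragmentation of this type. The forecaster argued that N6 should be basic enough to pull H8 across early, and that H8 is the lightest particle in motion. It therefore expected O8-H8 to change before C3-C4. The transition state was expected to sit midway between the two ends. The whole change was expected to run as a single stage with no hidden intermediate.

Now to the calculation, beginning with two conventions. For the energies, the level is B3LYP-D3(BJ)/def2-SVP in the gas phase and the energies are given in electronic energy, unless something else is named; a barrier is counted from the minimum at the reactant end of the path. For the bonds, charges are IAO charges and bond orders are Wiberg bond orders in the IAO basis.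

Follow the path from the reactant end and look at the three bonds that form or break as drawn, the two to H8 and the one between C3 and C4. Near the start, at 2% of the stretch of the path in which the bonds change the electronic energy at B3LYP-D3(BJ)/def2-SVP in the gas phase is 5.3 kcal/mol above the minimum at the reactant end of the path, with N6-H8 at 1.73 Å (bond order 0.13), O8-H8 at 0.99 Å (0.74), C3-C4 at 1.61 Å (0.89). The same three bonds are the ones to look at near the product end, where at 98% of that stretch the energy is 10.1 kcal/mol, with N6-H8 at 1.03 Å (bond order 0.83), O8-H8 at 1.76 Å (0.07), C3-C4 at 2.46 Å (0.09).

Where between these two points does the top lie? In the calculation, the transition state lies at 57% of the stretch of the path in which the bonds change. On its character, the blind forecast that the transition state would be central holds: judged by how far the bond changes have come, the transition state is central.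

How do the two bonds to H8 stand at the top? There, O8-H8 and N6-H8 are about equally far along at the transition state. Each of the three bonds also has a midpoint of its own: O8-H8 is half changed at 56% of the stretch of the path in which the bonds change, N6-H8 is half changed at 56% of that stretch, and C3-C4 is half changed at 57% of that stretch. As for the sequence of hydrogen transfer and cleavage, the blind forecast that O8-H8 would change before C3-C4 along the path stays open: the calculation does not settle it. The forecast that the path would run in one stage holds: along the path the bonds change in one stage.

What remains is the height of the top. The path's own level yields a 26.5 kcal/mol barrier in electronic energy above the minimum at the reactant end of the path at B3LYP-D3(BJ)/def2-SVP in the gas phase. Single-point energies on the same geometries lead to a 33.8 kcal/mol barrier in electronic energy above the minimum at the reactant end of the path at ωB97M-V/def2-TZVP//B3LYP-D3(BJ)/def2-SVP in the gas phase. Regarding the height, the blind forecast of 27.0 kcal/mol for the barrier in electronic energy above the minimum at the reactant end of the path at B3LYP-D3(BJ)/def2-SVP in the gas phase came out 0.5 kcal/mol too high, which counts as a hit.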